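`C[Si](C)(C)/[CH:4]=[CH:1]/[O:2][CH2:6]/[CH:8]=[CH:3]/C`

I start with the ring of reacting atoms. At the saddle point six atoms make it up: C4, C1, O2, C6, C8 and C3, and the shape is a chair. The reactant is `C[Si](C)(C)/[CH:4]=[CH:1]/[O:2][CH2:6]/[CH:8]=[CH:3]/C`. I read the chain from the silicon end. C4 carries the trimethylsilyl group and is doubly bonded to C1. C1 is bonded to O2. O2 is bonded to the methylene carbon C6. C6 is bonded to C8, and C8 is doubly bonded to C3, which carries a methyl group.

Now the product, `C[Si](C)(C)[C@H:4]([C@@H:3](C)[CH:8]=[CH2:6])[CH:1]=[O:2]`. I go through the bonds one at a time. C4-C3 forms. O2-C6 breaks. C1-O2 rises to a double bond, so C1 ends as the aldehyde carbon. C6-C8 rises to a double bond, so C6 ends as a terminal methylene. C4-C1 drops to a single bond. C8-C3 drops to a single bond. One bond forms, one breaks, four change their order. C4 and C3 both end as stereocentres. That is the whole step.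

I need an energy now, and I fix the convention: the level is B3LYP-D3(BJ)/def2-SVP in the gas phase and the energies are given in electronic energy, unless something else is named; a barrier is counted from the reactant at its lowest located minimum. All geometries come from that level, and every other level is a single point on them.

How high is the barrier at the geometry's own level? The calculation gives a barrier of 28.7 kcal/mol in electronic energy above the reactant at its lowest located minimum at B3LYP-D3(BJ)/def2-SVP in the gas phase.

What does the same level give once the dispersion term is left out? Here I find a barrier of 35.5 kcal/mol in electronic energy above the reactant at its lowest located minimum at B3LYP/def2-SVP//B3LYP-D3(BJ)/def2-SVP in the gas phase.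

Next level, next name. For this one the result is a barrier of 36.3 kcal/mol in electronic energy above the reactant at its lowest located minimum at M06-2X/def2-TZVP//B3LYP-D3(BJ)/def2-SVP in the gas phase.

Then comes a barrier of 31.6 kcal/mol in electronic energy above the reactant at its lowest located minimum at PBE0-D3(BJ)/def2-TZVP//B3LYP-D3(BJ)/def2-SVP in the gas phase.

One level remains, and it yields a barrier of 35.1 kcal/mol in electronic energy above the reactant at its lowest located minimum at ωB97X-D/def2-TZVP//B3LYP-D3(BJ)/def2-SVP in the gas phase.

Now the shifts against the geometry's own level, in the same order. For the dispersion term: at B3LYP-D3(BJ)/def2-SVP, in electronic energy, the D3(BJ) dispersion term lowers the barrier, counted from the reactant at its lowest located minimum, by 6.8 kcal/mol.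

In electronic energy in the gas phase, the change from B3LYP-D3(BJ)/def2-SVP to M06-2X/def2-TZVP//B3LYP-D3(BJ)/def2-SVP raises the barrier, counted from the reactant at its lowest located minimum, by 7.6 kcal/mol.

In electronic energy in the gas phase, the change from B3LYP-D3(BJ)/def2-SVP to PBE0-D3(BJ)/def2-TZVP//B3LYP-D3(BJ)/def2-SVP raises the barrier, counted from the reactant at its lowest located minimum, by 2.8 kcal/mol.

In electronic energy in the gas phase, the change from B3LYP-D3(BJ)/def2-SVP to ωB97X-D/def2-TZVP//B3LYP-D3(BJ)/def2-SVP raises the barrier, counted from the reactant at its lowest located minimum, by 6.4 kcal/mol.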